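`C[C@@H]1[C@@H](C)[C@H:5]2[CH:6]=[N:7][C@:1]1(C)[N:8]=[N:2]2`

How high is the barrier of this step, when one saddle point can be quoted as several different numbers?

Start with the drawing, before any energy. C1 carries a methyl group and is bonded to N7 and N8. C5 carries a hydrogen and is bonded to C6 and N2. These two carbons are joined by three bridges: the azo unit N2-N8, the imine unit C6-N7, and a pair of neighbouring saturated carbons, each bearing its own methyl group. The reaction as drawn is `C[C@@H]1[C@@H](C)[C@H:5]2[CH:6]=[N:7][C@:1]1(C)[N:8]=[N:2]2>>C[C@@H]1[C@@H](C)[CH:5]=[CH:6][N:7]=[C:1]1C.[N:2]#[N:8]`.

As drawn, from left to right, this step is a retro-Diels-Alder loss of dinitrogen from the bicyclic adduct of an azine and an alkene.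

Reading across the arrow, C1-N8 breaks and N2-C5 breaks. N8-N2 rises to a triple bond, C1-N7 rises to a double bond, C5-C6 rises to a double bond, and C6-N7 drops to a single bond.

What might one predict from this alone? The forecaster reasoned that the departing nitrogen would be the best possible leaving group. It expected this to pull the barrier down. It also reasoned that the methyl group on C1 and the conjugation supplied by the imine bridge should lower the barrier further. The forecaster expected the new triple bond and the conjugation gained in the remaining ring to make the step clearly downhill.

Now we need a convention: energies are given in electronic energy at ωB97M-V/def2-TZVP//B3LYP-D3(BJ)/def2-SVP in the gas phase, unless something else is named, and a barrier is counted from the reactant at its lowest located minimum. On that footing the step has a barrier in electronic energy above the reactant at its lowest located minimum at ωB97M-V/def2-TZVP//B3LYP-D3(BJ)/def2-SVP in the gas phase that comes to 10.6 kcal/mol. The blind forecast of 32.0 kcal/mol for the barrier in electronic energy above the reactant at its lowest located minimum at ωB97M-V/def2-TZVP//B3LYP-D3(BJ)/def2-SVP in the gas phase lies 21.4 kcal/mol over the calculated value.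

From this bare electronic energy we can move one kind of energy at a time. The zero-point term brings us to a barrier in electronic energy with zero-point energy above the reactant at its lowest located minimum at ωB97M-V/def2-TZVP//B3LYP-D3(BJ)/def2-SVP in the gas phase that comes to 8.8 kcal/mol. Next comes enthalpy, with a barrier in enthalpy above the reactant at its lowest located minimum at ωB97M-V/def2-TZVP//B3LYP-D3(BJ)/def2-SVP in the gas phase that comes to 9.1 kcal/mol. Free energy then gives a barrier in free energy (harmonic, 1 atm) above the reactant at its lowest located minimum at ωB97M-V/def2-TZVP//B3LYP-D3(BJ)/def2-SVP in the gas phase that comes to 8.5 kcal/mol. A separate handling of the low modes yields a barrier in free energy (low modes after Grimme, 1 atm) above the reactant at its lowest located minimum at ωB97M-V/def2-TZVP//B3LYP-D3(BJ)/def2-SVP in the gas phase that comes to 8.6 kcal/mol.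

One more choice remains. The standard state of a free energy for a dissolved substance is the reference concentration at which every species is counted. On that basis the step shows a barrier in free energy (harmonic, 1 M) above the reactant at its lowest located minimum at ωB97M-V/def2-TZVP//B3LYP-D3(BJ)/def2-SVP in the gas phase that comes to 8.5 kcal/mol. With the low modes handled as before, we reach a barrier in free energy (low modes after Grimme, 1 M) above the reactant at its lowest located minimum at ωB97M-V/def2-TZVP//B3LYP-D3(BJ)/def2-SVP in the gas phase that comes to 8.6 kcal/mol.

Now hold the structures still and change the method instead. Keeping the structures of the saddle point and of the minima on both sides as B3LYP-D3(BJ)/def2-SVP gave them, the barrier in electronic energy above the reactant at its lowest located minimum in the gas phase is 7.2 kcal/mol at B3LYP-D3(BJ)/def2-SVP, 9.4 kcal/mol at M06-2X/6-311+G(d,p), 12.0 kcal/mol at ωB97X-D/def2-SVP and 10.6 kcal/mol at ωB97M-V/def2-TZVP. Read as a shift, going from B3LYP-D3(BJ)/def2-SVP to M06-2X/6-311+G(d,p)//B3LYP-D3(BJ)/def2-SVP, in electronic energy in the gas phase, raises the barrier, counted from the reactant at its lowest located minimum, by 2.2 kcal/mol. Likewise, going from B3LYP-D3(BJ)/def2-SVP to ωB97X-D/def2-SVP//B3LYP-D3(BJ)/def2-SVP, in electronic energy in the gas phase, raises the barrier, counted from the reactant at its lowest located minimum, by 4.8 kcal/mol.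

The surroundings come last. Here, going from the gas phase to a conductor-like polarizable continuum model of toluene at B3LYP-D3(BJ)/def2-SVP, in electronic energy, moves the barrier, counted from the reactant at its lowest located minimum, by 1.0 kcal/mol, which counts as about the same. In the same way, going from the gas phase to a conductor-like polarizable continuum model of acetonitrile at B3LYP-D3(BJ)/def2-SVP, in electronic energy, raises the barrier, counted from the reactant at its lowest located minimum, by 1.8 kcal/mol, and going from the gas phase to the SMD (solvation model based on density) continuum model of acetonitrile at B3LYP-D3(BJ)/def2-SVP, in electronic energy, raises the barrier, counted from the reactant at its lowest located minimum, by 2.2 kcal/mol.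

Finally, where does the step lead? The path ends with a reaction energy of -34.8 kcal/mol in electronic energy between the minima at the two ends of the path at ωB97M-V/def2-TZVP//B3LYP-D3(BJ)/def2-SVP in the gas phase. The same two ends show a reaction energy of -32.8 kcal/mol in electronic energy between the minima at the two ends of the path at B3LYP-D3(BJ)/def2-SVP in the gas phase. The products, once apart, give a reaction energy of -34.5 kcal/mol in electronic energy between the separate, relaxed molecules of the two sides at ωB97M-V/def2-TZVP//B3LYP-D3(BJ)/def2-SVP in the gas phase. The blind forecast of -35.0 kcal/mol for the reaction energy in electronic energy between the separate, relaxed molecules of the two sides at ωB97M-V/def2-TZVP//B3LYP-D3(BJ)/def2-SVP in the gas phase lies 0.5 kcal/mol under the calculated value and counts as a hit.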